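`N#C[c:1]1[cH:2][cH:3]o[cH:8]1.O=C(C(F)(F)F)[CH:9]=[CH2:5]`

Let us draw the ring in which the bonds change: C1, C2, C3, C5, C9 and C8, six reacting atoms at the saddle point, in the endo arrangement, with the ketone carbonyl group s-cis to the C5-C9 double bond. Four of them come from the furan `N#C[c:1]1[cH:2][cH:3]o[cH:8]1`, which carries its cyano group on C1. The other two are the vinyl carbons of `[CH2:5]=[CH:9]C(=O)C(F)(F)F`, where C9 bears the trifluoroacetyl group and C5 is the methylene end. The whole step, with labels, is `N#C[c:1]1[cH:2][cH:3]o[cH:8]1.O=C(C(F)(F)F)[CH:9]=[CH2:5]>>N#C[C:1]1=[CH:2][C@@H:3]2O[C@H:8]1[C@H:9](C(=O)C(F)(F)F)[CH2:5]2`.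

We read the changes off the drawing. C3-C5 forms and C8-C9 forms. C3-C2 drops to a single bond, C1-C8 drops to a single bond, and C5-C9 drops to a single bond. C2-C1 rises to a double bond. The ring oxygen stays bonded to C3 and C8 and becomes the bridge of the bicyclic product `N#CC1=C[C@H]2C[C@@H](C(=O)C(F)(F)F)[C@@H]1O2`.

The saddle point and the minima on both sides were optimised at B3LYP-D3(BJ)/def2-SVP, and every other level is a single point on those structures. How high is the barrier at the geometry's own level? What does each of the other levels make of it? A word on conventions before we write any energy on the board: energies are given in electronic energy at B3LYP-D3(BJ)/def2-SVP in the gas phase, unless something else is named, and a barrier is counted from the separated molecules.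

For the climb to the saddle point we write down a 10.4 kcal/mol barrier in electronic energy above the separated molecules at B3LYP-D3(BJ)/def2-SVP in the gas phase. Next on the board comes a 12.5 kcal/mol barrier in electronic energy above the separated molecules at M06-2X/6-31G(d)//B3LYP-D3(BJ)/def2-SVP in the gas phase. Then we have a 15.7 kcal/mol barrier in electronic energy above the separated molecules at ωB97X-D/6-311+G(d,p)//B3LYP-D3(BJ)/def2-SVP in the gas phase. Beside it we put a 17.9 kcal/mol barrier in electronic energy above the separated molecules at ωB97X-D/def2-TZVP//B3LYP-D3(BJ)/def2-SVP in the gas phase. The fifth entry is a 16.3 kcal/mol barrier in electronic energy above the separated molecules at ωB97M-V/def2-TZVP//B3LYP-D3(BJ)/def2-SVP in the gas phase.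

Now the other side of the step, in the same order. The calculation finds a -11.2 kcal/mol reaction energy in electronic energy between the separate, relaxed molecules of the two sides at B3LYP-D3(BJ)/def2-SVP in the gas phase. Below it stands a -16.7 kcal/mol reaction energy in electronic energy between the separate, relaxed molecules of the two sides at M06-2X/6-31G(d)//B3LYP-D3(BJ)/def2-SVP in the gas phase. We continue with a -13.8 kcal/mol reaction energy in electronic energy between the separate, relaxed molecules of the two sides at ωB97X-D/6-311+G(d,p)//B3LYP-D3(BJ)/def2-SVP in the gas phase, and then a -11.3 kcal/mol reaction energy in electronic energy between the separate, relaxed molecules of the two sides at ωB97X-D/def2-TZVP//B3LYP-D3(BJ)/def2-SVP in the gas phase. The column closes with a -13.9 kcal/mol reaction energy in electronic energy between the separate, relaxed molecules of the two sides at ωB97M-V/def2-TZVP//B3LYP-D3(BJ)/def2-SVP in the gas phase.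

Which way, and by how much, does each level differ from the geometry's own for the barrier? In electronic energy in the gas phase, the change from B3LYP-D3(BJ)/def2-SVP to M06-2X/6-31G(d)//B3LYP-D3(BJ)/def2-SVP raises the barrier, counted from the separated molecules, by 2.0 kcal/mol. In electronic energy in the gas phase, the change from B3LYP-D3(BJ)/def2-SVP to ωB97X-D/6-311+G(d,p)//B3LYP-D3(BJ)/def2-SVP raises the barrier, counted from the separated molecules, by 5.2 kcal/mol. In electronic energy in the gas phase, the change from B3LYP-D3(BJ)/def2-SVP to ωB97X-D/def2-TZVP//B3LYP-D3(BJ)/def2-SVP raises the barrier, counted from the separated molecules, by 7.4 kcal/mol. In electronic energy in the gas phase, the change from B3LYP-D3(BJ)/def2-SVP to ωB97M-V/def2-TZVP//B3LYP-D3(BJ)/def2-SVP raises the barrier, counted from the separated molecules, by 5.8 kcal/mol.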